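`c1c[c:6]([C:5](=[O:2])[N:7]([CH2:1][C@@H]2CCCN2)[CH3:4])[cH:3]cc1-c1cnc2ccc(NCC3CC3)nn12`

The part that moves is the bond C5-N7. `c1c[c:6]([C:5](=[O:2])[N:7]([CH2:1][C@@H]2CCCN2)[CH3:4])[cH:3]cc1-c1cnc2ccc(NCC3CC3)nn12` I look for what hangs on it. C5 holds the carbonyl oxygen O2 and C6 of a benzene ring. N7 holds the methyl carbon C4 and the methylene carbon C1, and C1 leads to a pyrrolidine ring. The motion is a rotation around the bond from carbon to nitrogen in a tertiary amide. I follow the turn by the two carbons on nitrogen. Before the turn C1 stands on the side of O2, and after the turn C4 does. The fused rings at the far end of the benzene ring sit well away from this bond. I will test the forecast against a calculation. Coordinates and energies were taken from a neural network potential named OrbMol v2.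

The forecaster started from the partial double-bond character of C5-N7, which had to be given up when the nitrogen lone pair turned out of conjugation, and it judged that a simple tertiary amide in the gas phase paid a fair price for that. It then took something off for the aryl ring at C6, which already sat twisted yet still donated a little into the carbonyl, easing the demand on nitrogen. It also counted the strain between that ring and the nitrogen substituent on its side as relieved at the saddle point. Against this it set the side chain: with C1 on the oxygen side, the hydrogen on the pyrrolidine nitrogen could reach back to O2 and steady the molecule before the turn. That contact was thought to weaken at the saddle point, as the carbonyl oxygen lost basicity, even if the chain turned partly toward the lone pair of N7. The forecaster therefore added a little back, and it pictured N7 going pyramidal while C5-N7 stretched toward a single bond between a carbonyl carbon and an amine nitrogen.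

Now the energies. Values are gas-phase electronic energy, measured from the starting minimum. The calculation gives a 14.5 kcal/mol barrier. The barrier comes from one initial conformer. Counted from the start, the final form is 1.0 kcal/mol higher, and I book 13.5 kcal/mol for the reverse step. On the barrier the forecaster said 16.0 kcal/mol, which is 1.5 kcal/mol too high.

Then I read the geometry, starting at the moving bond. Before the turn C5-N7 is 1.36 Å, at the saddle point 1.44 Å, after the turn 1.37 Å. For the axis at the transition state the guess, 1.44 Å, equals what was computed. I walk outward from there. At the saddle point the angle sum at N7 comes to about 340°; it is 359° before the turn and 356° after the turn. The two carbons on nitrogen tell the story of the turn. The dihedral angle O2-C5-N7-C4 reads 66° at the transition state, against about 165° before the turn and about 0° after the turn. The torsion O2-C5-N7-C1 is about -5° before the turn, -65° in the transition state and about -160° after the turn. At the transition state C1 and C4 straddle the carbonyl plane and lean toward O2. Last comes the benzene ring. A turn about C5-C6 comes with the motion. Before the turn C5-C6 is 1.50 Å, at the saddle point 1.49 Å, after the turn 1.50 Å. The twist about C5-C6 (zero when flat) moves from about 40° through about 0° at the saddle to about 55°.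

I note what stands behind these figures. The potential was built to copy ωB97M-V with def2-TZVPD. One limit stays on my page. Just one of the two ways over the top was followed.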